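`[H]/N=C(/[CH:12]=[O:9])[C:14](O)([OH:5])[C:1](N)=O>>[H]/N=C(/[CH:12]([OH:9])[C:1](N)=O)[C:14](O)=[O:5]` is the first reaction, and `C=[C:3]([C:11](=O)O)/[C:4](N)=[N:7]/N>>C=[C:3]=[C:4](N)[N:7](N)[C:11](=O)O` is the second reaction. How close together do the barrier for carrying an amide group from one carbon to another and the barrier for carrying a carboxyl group from carbon to nitrogen lie, at the two ends of the series from electronic energy to free energy?

The first reaction starts from an open chain of carbon atoms with no ring anywhere. At its middle stands an imine carbon, double-bonded to a nitrogen that bears one hydrogen. Two groups hang on that carbon. One is an aldehyde group: C12 with its hydrogen and a double bond to O9. The other is C14, a carbon that holds two hydroxyl groups, one of them the O5-H5 group, and that also holds C1. C1 is the carbon of a primary amide group, with a carbonyl oxygen and an amino nitrogen on it. The imine carbon thus has C12 on one side and C14 on the other, and C1 stands one atom beyond C14.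

Six bonds change in the amide shift. C14-C1 breaks and C12-C1 forms, and the amide carbon passes from one neighbour of the imine carbon to the other. O5-H5 breaks and O9-H5 forms, and the hydrogen H5 passes from one oxygen to the other. C14-O5 rises to a double bond, and C12-O9 drops to a single bond. At the transition state the reacting atoms form a ring of six atoms: C1, C12, O9, H5, O5 and C14.

At the end of the amide shift, C12 bears a hydrogen, a hydroxyl group and the amide group, beside its bond to the imine carbon: it is now the carbon of a secondary alcohol. C14 bears a hydroxyl group and the double bond to O5, beside its own bond to the imine carbon: it is now a carboxyl carbon. The aldehyde group and the pair of hydroxyl groups on one carbon are gone, and a carboxyl group and an alcohol stand in their place. The imine stays as drawn, with its hydrogen on nitrogen.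

The second reaction also starts from an open chain with no ring. Its centre is C4, which carries an amino group and a double bond to N7, and N7 bears another amino group. C4 is also bound to C3. C3 is an alkene carbon: it has a double bond to a methylene end and a single bond to the carbon C11 of a carboxyl group. Three nitrogen atoms and two oxygen atoms stand in this molecule, and the hydrogen of the carboxyl group sits on its hydroxyl oxygen.

Four bonds change in the carboxyl shift. C11-C3 breaks and C11-N7 forms, and the carboxyl group passes from one neighbour of C4 to the other, with its own atoms intact. C4-C3 rises to a double bond, and C4-N7 drops to a single bond. At the transition state the reacting atoms form a ring of four atoms: C11, C3, C4 and N7.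

At the end of the carboxyl shift, C3 stands between two double bonds, one to the methylene carbon and one to C4, and the chain is an allene. N7 has three single bonds, to C4, to its amino nitrogen and to C11, and the carboxyl group now hangs on nitrogen. C4 keeps its amino group.

The two drawings share a plan. In each, a carbon group with a carbonyl oxygen leaves one atom and arrives at another, and those two atoms are the neighbours of one central carbon. That central carbon starts with a double bond to nitrogen in both molecules, and both molecules hold four carbon atoms.

They part in what goes along with the shift. The first reaction's central carbon keeps its double bond to nitrogen, while a carbonyl group is spent at the arriving end and a new one appears at the leaving end. The second reaction's central carbon gives up its double bond to nitrogen for one to carbon. The first reaction moves a hydrogen from oxygen to oxygen beside the moving carbon group, and the second moves the carbon group alone. The first shift ends on carbon, the second on nitrogen.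

Counting what travels in each drawing, one or more of the bonds that form or break in the first reaction end at a hydrogen atom, in the second reaction none does; both start from one molecule and end as one; the two are paired because their electronic barriers lie within 5.0 kcal/mol, their heavy atoms within three, they share no molecule and are not of one class.

The level is ωB97M-V/def2-TZVP on geometries from B3LYP-D3(BJ)/def2-SVP in the gas phase throughout; each barrier is counted from the minimum at the reactant end of the path. Zero-point and thermal terms come from a frequency calculation at B3LYP-D3(BJ)/def2-SVP, at 298.15 K.

For the first reaction, in kcal/mol: 54.6 in electronic energy, 51.4 with zero-point energy, 51.4 as an enthalpy, 51.3 as a free energy (harmonic, 1 atm), 51.3 as a free energy (low modes after Grimme, 1 M).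

For the second reaction, in kcal/mol: 54.0 in electronic energy, 52.1 with zero-point energy, 52.1 as an enthalpy, 52.4 as a free energy (harmonic, 1 atm), 52.2 as a free energy (low modes after Grimme, 1 M).

A move of the standard state from 1 atm to 1 M changes neither free-energy barrier: one species goes in and one saddle point comes out in each reaction. Apart from the standard state, the last step moves the first reaction's barrier by 0.0 and the second's by -0.2 kcal/mol: the low modes' treatment after Grimme.

The two barriers lie within 1.0 kcal/mol of each other at both ends of the series, in electronic energy and in free energy (low modes after Grimme, 1 M). Zero-point energy gives -1.3, the step to enthalpy 0.0, the step to free energy -0.4 and the last step +0.2 kcal/mol to the first reaction's barrier less the second's: in sum -1.5 kcal/mol, from +0.6 kcal/mol in electronic energy to -0.9 kcal/mol in free energy (low modes after Grimme, 1 M); a plus raises the first reaction's barrier against the second's. The largest of the four parts is that of zero-point energy; in 74 of every 100 pairs of this kind (a hydrogen at the changing bonds in one reaction alone; both from one molecule to one) drawn as this one is, computed alike, in which one step leads at all, the same step leads. Adding zero-point energy moves the first reaction's barrier by -3.2 and the second reaction's by -1.9 kcal/mol: the first reaction's step is the lower by 1.3 kcal/mol.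

O5-H5 sits on C14, the carbon that gives up the amide group, and it is one of two hydroxyl bonds on that carbon. Above 2,500 cm-1 the first reaction has six modes in the reactant and five at the saddle point, the second seven and seven; in both the first count equals the number of bonds to hydrogen atoms; in the first reaction one bond to hydrogen breaks, O5-H5, and one such mode is missing at the saddle point; in the second reaction none breaks and none is missing.

Both molecules carry hydrogen on carbon, nitrogen and oxygen, and with their stretches set beside everything else, the first reaction's zero-point step has -5.2 from the modes above 2,500 cm-1 and +2.0 kcal/mol from all other modes together, the second's -0.2 and -1.7 kcal/mol: the part of the modes above 2,500 cm-1 is the lower in the first reaction, by 5.0 kcal/mol.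

For the amide shift and the carboxyl shift as drawn, as in 79 of 100 pairs of this kind, the reaction with a hydrogen among the atoms whose bonds form or break has the lower zero-point step; this share is counted over all pairs of the kind, and asks only which zero-point step is the lower. The modes above 2,500 cm-1 are the stretches of the bonds to hydrogen; in the first reaction the hydrogen whose bond breaks has no such stretch at the saddle point, and that stretch's zero-point energy comes off the barrier; the modes above 2,500 cm-1 put 5.0 kcal/mol between the two zero-point steps, and all other modes together take back 3.7 kcal/mol of it.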